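What does it take to bring a ring nitrogen of this substrate onto the carbon of bromoethane that carries the bromine? Nothing can be weighed until the structures are on the table: `c1(/C=N/Nc2c3c([n:4]cn2)n(cc3)-c2cccc(c2)OC)ccncc1.C[CH2:5][Br:8]>>C[CH2:5][n+:4]1c2c(ccn2-c2cccc(OC)c2)c(N/N=C/c2ccncc2)nc1.[Br-:8]`. The step is an SN2 attack on an alkyl halide by a pyridine-type ring nitrogen.

What has to be known next is exactly what changes. N4-C5 forms and C5-Br8 breaks, and the drawing shows no other bond changing. Of the six nitrogens in the substrate, N4 alone gains a bond in the product, where it carries a positive formal charge; Br8 appears there as bromide.

What surrounds the reacting atoms? N4 lies in a six-membered ring, bonded to a ring carbon bearing hydrogen and to a fusion carbon. That fusion carbon holds the nitrogen of the five-membered ring, and this nitrogen bears the methoxyphenyl group. C5 is a methylene carbon with one methyl group beside Br8.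

Three things stay open. How long are the two bonds at the saddle point, how much bond do they hold there, and which molecule gives electrons? Any length needs a yardstick, and the calculation supplies two: C5-Br8 at 1.96 Å at the path's reactant end and N4-C5 at 1.47 Å at the end of the path. The saddle point shows lengths of 1.95 Å for N4-C5 and 2.56 Å for C5-Br8 in the transition structure.

What does a length say about how much bond is present? A second measure is needed here: GFN2-xTB supplied both the charges and the Wiberg bond orders. The two bonds carry an N4-C5 bond order of 0.38 at the transition state and a C5-Br8 bond order of 0.48.

Which molecule gives electrons, and which receives them? The substrate has given up charge at the saddle point, and the bromoethane has taken up charge at the transition state.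

That leaves the opening question, and an energy means nothing until its terms are named. The source of the energies and geometries is OrbMol v2 (a neural network potential). Throughout this text, barriers start from the separate molecules, in gas-phase electronic energy, save where noted. For this step the calculation returns a barrier of 26.2 kcal/mol. The barrier is that of one starting conformer. The potential approximates ωB97M-V/def2-TZVPD.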